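The first partner, `CC(=O)[C:3]#[N+:8][O-:5]`, is a nitrile oxide. Its carbon C3 bears an acetyl group on one side and is drawn with a triple bond to N8 on the other; N8 carries the formal positive charge and O5, the terminal oxygen, the formal negative charge. The second partner, `C[C:1]#[CH:6]`, is propyne. Its internal alkyne carbon C1 bears a methyl group, and its terminal carbon C6 bears a hydrogen. The product `CC(=O)[c:3]1[n:8][o:5][cH:6][c:1]1C` is a five-membered ring that holds one nitrogen and one oxygen next to each other. The acetyl group on C3 and the methyl group on C1 end up on neighbouring ring carbons, and O5 is joined to the carbon that keeps its hydrogen.

Comparison of the two sides gives the list of changes. C3-C1 forms and O5-C6 forms, and these two new bonds close the ring. The drawn triple bond C3-N8 becomes a ring bond of reduced order, as does the alkyne bond C1-C6. At the saddle point the reacting atoms C3, N8, O5, C6 and C1 form a ring of five atoms.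

Three questions remain open once the structures have been read. How high is the barrier? Where along the path does the transition state lie? How do the two new bonds stand at the top of the path and again on the way to the product?

Two conventions come in front of the numbers: unless something else is named, an energy here is an electronic energy at B3LYP-D3(BJ)/def2-SVP in the gas phase, and a barrier is counted from the complex of the two partners, and the bond orders are of Wiberg's kind, in the IAO basis.

The place to look at on the reactant side of the path is the energy maximum, with the two gaps between the partners that are to close. In the calculation, 23% into the stretch of the path in which the bonds change, the electronic energy at B3LYP-D3(BJ)/def2-SVP in the gas phase stands at 15.0 kcal/mol above the complex of the two partners; C3-C1 is 2.26 Å long (bond order 0.26), O5-C6 is 2.38 Å long (0.19). As for the position of this maximum, the transition state comes at 23% of the stretch of the path in which the bonds change, and judged by how far the bond changes have come, the transition state is early. The climb to this point comes out as a 15.0 kcal/mol barrier in electronic energy above the complex of the two partners at B3LYP-D3(BJ)/def2-SVP in the gas phase. A single-point energy on the same geometries yields a 17.6 kcal/mol barrier in electronic energy above the complex of the two partners at ωB97M-V/def2-TZVP//B3LYP-D3(BJ)/def2-SVP in the gas phase.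

Do the changes of the bonds come in separate phases? According to the computed path, along the path the bonds change in one stage. For each of the new bonds the midpoint of its change can be located: C3-C1 reaches half of its change at 44% of the stretch of the path in which the bonds change, and O5-C6 reaches half of its change at 55% of that stretch.

Beyond both midpoints, the thing to inspect is the ring itself: the carbon-carbon contact on the side that carries the acetyl and methyl groups, and the carbon-oxygen contact on the side of the terminal carbon. On the product side, 76% into the stretch of the path in which the bonds change, the electronic energy at B3LYP-D3(BJ)/def2-SVP in the gas phase stands at 36.5 kcal/mol below the complex of the two partners; C3-C1 is 1.59 Å long (bond order 1.01), O5-C6 is 1.80 Å long (0.81).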